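`C[C:9]([O:1][C@H:4](c1ccc(Cl)cc1)[CH:5]=[CH2:2])=[CH2:3]`

Notes to self on this rearrangement. C4 carries one hydrogen and the chlorophenyl ring, and it is bonded to O1 on one side and to the vinyl carbon C5 on the other. C5 is double-bonded to C2, a methylene end. On the far side of O1 stands C9, which bears a methyl group and is double-bonded to C3, the second methylene end. So C2 and C3 are the two atoms that have to meet. The reaction as drawn: `C[C:9]([O:1][C@H:4](c1ccc(Cl)cc1)[CH:5]=[CH2:2])=[CH2:3]>>C[C:9](=[O:1])[CH2:3][CH2:2]/[CH:5]=[CH:4]/c1ccc(Cl)cc1`. As drawn, from left to right, this step is a Claisen-type [3,3]-sigmatropic rearrangement of an allyl vinyl or allyl aryl ether, sulfide or amine.

What must change: C3-C2 forms and O1-C4 breaks. C9-O1 rises to a double bond and C4-C5 rises to a double bond; C3-C9 drops to a single bond and C5-C2 drops to a single bond. In the product C4 still carries the chlorophenyl ring, and C9 is a ketone carbon with its methyl group. The path studied here runs through a boat transition state, where O1, C4, C5, C2, C3 and C9 form a ring of six atoms.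

The forecaster reasoned that the boat shape would add a penalty to the barrier. It expected the methyl group on C9 and the benzylic position of C4 to offset part of that penalty. The forecaster argued that the aryl group on C4 should help O1-C4 to break ahead of C3-C2 forming. That should give a transition state with the carbon-oxygen bond well stretched and the new carbon-carbon distance still long. The forecaster judged that such a transition state would be central. It expected a single stage with no intermediate.

For the energies, unless something else is named, barriers are counted from the minimum at the reactant end of the path and given in electronic energy, in the gas phase, at B3LYP-D3(BJ)/def2-SVP. Bond orders are Wiberg bond orders in the IAO basis.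

The pair to watch is C3-C2 and O1-C4: at 2% of the stretch of the path in which the bonds change, the electronic energy at B3LYP-D3(BJ)/def2-SVP in the gas phase is 14.3 kcal/mol above the minimum at the reactant end of the path, with C3-C2 at 2.96 Å (bond order 0.02), O1-C4 at 1.49 Å (0.85).

Where does the transition state lie? The blind forecast that the transition state would be central holds: early or late is judged here by the bond orders: on average the two forming and breaking bonds have come 40% of their way at the transition state (early under 40%, late over 60%), which makes it central; the place on the way, in per cent of the stretch, is a second measure. The two bonds to read at this saddle point are again C3-C2 and O1-C4: at 40% of the stretch of the path in which the bonds change, the electronic energy at B3LYP-D3(BJ)/def2-SVP in the gas phase is 24.9 kcal/mol above the minimum at the reactant end of the path, with C3-C2 at 2.61 Å (bond order 0.21), O1-C4 at 1.99 Å (0.38).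

For the height of this saddle point, the calculation has a 32.5 kcal/mol barrier above the minimum at the reactant end of the path, in electronic energy at ωB97M-V/def2-TZVP//B3LYP-D3(BJ)/def2-SVP in the gas phase. Beside it stands a 24.9 kcal/mol barrier above the minimum at the reactant end of the path, in electronic energy at B3LYP-D3(BJ)/def2-SVP in the gas phase. The blind forecast of 30.0 kcal/mol for the barrier in electronic energy above the minimum at the reactant end of the path at B3LYP-D3(BJ)/def2-SVP in the gas phase came out 5.1 kcal/mol too high.

Do C3-C2 and O1-C4 change at the same moment or one after the other? The blind forecast that O1-C4 would change before C3-C2 along the path holds: along the path O1-C4 changes before C3-C2. In numbers, O1-C4 is half changed at 33% of the stretch of the path in which the bonds change, and C3-C2 is half changed at 63% of that stretch. On the shape of the path, the blind forecast that the path would run in one stage holds: along the path the bonds change in one stage.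

From the point at 40% of the stretch of the path in which the bonds change, the energy has 49.3 kcal/mol yet to fall to the minimum at the product end of the path. The step as a whole comes with a reaction energy that comes to -24.4 kcal/mol between the minima at the two ends of the path, in electronic energy at B3LYP-D3(BJ)/def2-SVP in the gas phase.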